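`COC(=O)c1ccc([S@:3]([CH2:8][CH:9]=[CH2:6])=[O:5])cc1`

Five atoms, S3, O5, C6, C9 and C8, make up the ring in which the bonds change in `COC(=O)c1ccc([S@:3]([CH2:8][CH:9]=[CH2:6])=[O:5])cc1>>COC(=O)c1ccc([S:3][O:5][CH2:6][CH:9]=[CH2:8])cc1`. In the reactant these atoms belong to a sulfoxide and its allyl group. S3 is a stereocentre as drawn and bears O5, the methylene carbon C8 and a benzene ring. That benzene ring carries a methyl ester group para to S3. C8 is bonded to C9, which bears one hydrogen, and a double bond joins C9 to the terminal methylene carbon C6. O5 bears no other group. C6 and C8 each bear two hydrogens, and the allyl part carries no substituent. At C6, O5 is taken up in a new C6-O5 bond, and at the other end of the allyl part the C8-S3 bond breaks. C9-C8 rises to a double bond, C6-C9 drops to a single bond, and S3-O5 drops to a single bond. The product is an allyl sulfenate ester: S3 now bears only O5 and the benzene ring and is no stereocentre, O5 bridges S3 and C6, and C8 is the new terminal methylene carbon of the alkene. 32 reactions that we have computed ourselves make up a card (a summary in numbers, counted over reactions of one class) of this reaction's class: each is, as drawn, a [2,3]-sigmatropic rearrangement of an allylic sulfoxide or selenoxide (the Mislow-Evans type); all of them start from an allyl methyl sulfoxide with a group on the middle carbon or an (E) group on the far end carbon of the allyl part, or a sulfoxide with an unsubstituted allyl group and a carbon group other than methyl on sulfur; each holds 11 to 15 non-hydrogen atoms in all. At ωB97M-V/def2-TZVP//B3LYP-D3(BJ)/def2-SVP in the gas phase, all energies are electronic; a barrier counts from the minimum at the reactant end of the path. 24.4 kcal/mol is the card's median barrier, and 23.0 kcal/mol to 26.3 kcal/mol holds eight of ten of its barriers. Estimating each member by the median of all the others gives a mean absolute error of 1.3 kcal/mol, and 81% of the members come out within two kcal/mol. For this reaction the estimate, the median of the other members, is 24.5 kcal/mol. For this reaction the calculation gives a barrier of 23.2 kcal/mol. Against the card's middle eight tenths this barrier lies inside the span. 1.3 kcal/mol too high: so the estimate came out, a miss about as large as the card's mean error of 1.3 kcal/mol. At the saddle point, C6-O5 measures 2.03 Å to 2.13 Å in eight of ten of the card's reactions, 2.06 Å by the card's estimate and 2.13 Å in the calculation; C8-S3 measures 2.44 Å to 2.61 Å in eight of ten of the card's reactions, 2.48 Å by the card's estimate and 2.48 Å in the calculation.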